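In `COC[C@H:1]1[CH:8]=[CH:9][CH2:6][O:2][C:5]1=O>>COC/[CH:1]=[CH:8]/[CH:9]=[CH2:6].O=[C:5]=[O:2]`, the bonds that have to break are C1-C5 and C6-O2, and those that have to become double are C1-C8, C9-C6 and O2-C5. The step drawn here, read from left to right, is a retro-hetero-Diels-Alder loss of carbon dioxide from a 3,6-dihydro-2-pyranone to a diene. The reactant is a six-membered cyclic ester with one double bond in the ring and a methoxymethyl group on a ring carbon. C5 is its carbonyl carbon, bonded to the ring oxygen O2 and to C1, and it carries the oxygen outside the ring. C6 is a methylene carbon between O2 and C9. C1 is a stereocentre, and it bears one hydrogen, the methoxymethyl group, C5 and C8. Two molecules stand on the product side. One is carbon dioxide, built from C5, O2 and the carbonyl oxygen of the ester. The other is an open-chain diene, with the chain C1, C8, C9, C6, the methoxymethyl group on C1 and a methylene end at C6. The ring double bond C8-C9 drops to a single bond in this diene. C1 is no longer a stereocentre on the product side, and the double bond at C1 is drawn trans. The geometries come from B3LYP-D3(BJ)/def2-SVP and stay the same at both levels; all energies are electronic energies in the gas phase; each reaction energy is taken between the separate, relaxed molecules of the two sides. From B3LYP-D3(BJ)/def2-SVP to B3LYP-D3(BJ)/def2-TZVP this step's reaction energy goes from 1.8 kcal/mol to -5.2 kcal/mol; the shift is -7.0 kcal/mol; so the reaction energy changes sign with the level. In this class, with 492 steps counted, the shift has a median of -6.4 kcal/mol, eight of ten from -7.1 kcal/mol to -5.9 kcal/mol; this step is among those counted and lies inside that span. Given a further step of the class, the estimate of the reaction energy at B3LYP-D3(BJ)/def2-TZVP is the value at B3LYP-D3(BJ)/def2-SVP less 6.4 kcal/mol, give or take 0.7 kcal/mol, that span's farthest reach from its median; what the margin covers is the shift's spread among the counted steps, not the error of either level. This step by the rule: 1.8 kcal/mol less 6.4 kcal/mol comes to -4.6 kcal/mol; at B3LYP-D3(BJ)/def2-TZVP the calculation gives -5.2 kcal/mol; 0.6 kcal/mol apart, inside the margin.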